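I start where the forecaster started. It could see the two drawn structures, the list of bonds that change, and the question asked. It could see no number of the calculation.

So I look at the same drawings. The reactant is `[H]/N=[CH:2]\[NH:5][C:3](C)=[C:1]=O`. N5 is bonded to C2 on one side and to C3 on the other. C3 carries a methyl group and is drawn with a double bond to C1, and C1 is double-bonded to oxygen. The product is `[H]/N=[CH:2]\[C@:3]1(C)[C:1](=O)[NH:5]1`. Here C3, C1 and N5 make a ring of three atoms, and C2 now hangs on C3. I read off what must happen. C3-C2 forms. N5-C1 forms. N5-C2 breaks. The imine carbon moves from nitrogen to carbon while the nitrogen closes onto the carbonyl carbon.

Now the forecaster's reasoning. The forecaster reasoned that a small ring is built at the cost of a conjugated open chain. It expected the product to lie above the reactant for that reason. From that it concluded that the transition state should look like the product. The forecaster pictured a tight cyclic array with the migrating carbon between its old and its new partner. It expected C3 to pyramidalise and C1 to bend, and it thought that this would cost energy. The forecaster judged the closure of nitrogen onto C1 to be easy in itself, but it reasoned that this closure could not go without cleaving an amide-like bond. The forecaster concluded that the barrier should be that of a forbidden-like thermal shift into a small ring. On the lengths, the forecaster argued that the migrating carbon would be only partly bonded to either end, so it expected the new carbon-carbon contact to be still long. It expected the new nitrogen-carbon contact to be the more advanced one, since the forecaster thought a lone pair was attacking a cumulated carbon.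

That is the forecast. Now I go through the calculation, geometry first.

The reacting atoms form a ring of four atoms at the saddle point. I take the carbon-carbon contact. The optimised saddle point has C3-C2 measuring 1.77 Å at the transition state. The forecast of 2.05 Å for C3-C2 was 0.28 Å too long. For scale, the finished bond is C3-C2 measuring 1.51 Å at the product end of the path.

Next the ring closure. I find N5-C1 measuring 1.52 Å at the transition state. On this distance, the forecast of 1.85 Å for N5-C1 was 0.33 Å too long. The closed ring shows N5-C1 measuring 1.36 Å at the product end of the path.

Then the bond that goes. It starts as N5-C2 measuring 1.39 Å at the reactant end of the path and is found as N5-C2 measuring 1.62 Å at the transition state.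

Now the height. A convention is needed here: barriers are counted from the minimum at the reactant end of the path; unless something else is named they are given in electronic energy, in the gas phase, at M06-2X/def2-TZVP//B3LYP-D3(BJ)/def2-SVP. The three functionals can be set side by side: keeping the structures of the saddle point and of the minima on both sides as B3LYP-D3(BJ)/def2-SVP gave them, the barrier in electronic energy above the minimum at the reactant end of the path in the gas phase is 79.1 kcal/mol at B3LYP-D3(BJ)/def2-SVP, 77.5 kcal/mol at ωB97M-V/def2-TZVP and 76.6 kcal/mol at M06-2X/def2-TZVP. As for the height, the blind forecast of 45.0 kcal/mol for the barrier in electronic energy above the minimum at the reactant end of the path at M06-2X/def2-TZVP//B3LYP-D3(BJ)/def2-SVP in the gas phase was 31.6 kcal/mol too low. The two ends of the path are joined by a reaction energy in electronic energy between the minima at the two ends of the path at M06-2X/def2-TZVP//B3LYP-D3(BJ)/def2-SVP in the gas phase that comes to 9.6 kcal/mol.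

How far along is the saddle point? I need bond orders for that, and bond orders are Wiberg bond orders in the IAO basis and charges are IAO charges, at B3LYP-D3(BJ)/def2-SVP. Bond by bond, C3-C2 has covered 54% of the way to its product bond order at the transition state, and N5-C1 has covered 68% of the way to its product bond order. For the breaking bond, N5-C2 has covered 45% of the way to its product bond order. In the computed bond orders, the three forming and breaking bonds have made 56% of their change in bond order on average. Where that puts the saddle point: the blind forecast that the transition state would be late does not hold: this is a central transition state.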